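The step is drawn as `C[C@@H](Oc1ccccc1)[CH:7]=[O+:2][BH3-:4]>>C[C@@H](Oc1ccccc1)[CH2:7][O:2][BH2:4]`. On the left, C7 carries one hydrogen and is double-bonded to O2, and O2 bears a positive formal charge. The carbon next to C7 is a stereocentre with a methyl group, a phenoxy group and a hydrogen on it, and the phenoxy group brings a six-membered ring. The oxygen of that phenoxy group is a different atom from O2: it is bonded to the stereocentre, not to C7. O2 is joined to B4, which bears a negative formal charge and holds three hydrogens, one of them H4.

On the right, `[BH2:4][O:2][CH2:7][C@@H](C)Oc1ccccc1` has no formal charges. C7 holds two hydrogens, B4 holds two, and O2 is joined to both C7 and B4. Reading the two sides against each other, H4-C7 forms, B4-H4 breaks, and C7-O2 drops to a single bond. The methyl group, the phenoxy group and the stereocentre are drawn alike on both sides. The two hydrogens that remain on B4 are drawn there on both sides as well.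

As drawn, from left to right, this step is a hydride shift from boron to carbon in the Lewis adduct of a borane and a carbonyl compound.

The drawing holds no energies, and for those the calculation takes over. What follows is electronic energy at B3LYP-D3(BJ)/def2-SVP in the gas phase, with each barrier counted from the minimum at the reactant end of the path, wherever nothing else is named. Bond orders are Wiberg bond orders in the IAO basis and charges are IAO charges.

Three atoms are the ones to follow: H4, which has to reach C7, and B4, which it leaves. Where does the transition state lie? The transition state lies at 13% of the stretch of the path in which the bonds change.

What separates H4 from C7 and from B4 at that point? At 13% of the stretch of the path in which the bonds change, the electronic energy at B3LYP-D3(BJ)/def2-SVP in the gas phase is 15.1 kcal/mol above the minimum at the reactant end of the path, with H4-C7 at 2.03 Å (bond order 0.08), B4-H4 at 1.25 Å (0.85).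

How high is the barrier of this step? The calculation gives a 15.1 kcal/mol barrier at B3LYP-D3(BJ)/def2-SVP in the gas phase, in electronic energy, above the minimum at the reactant end of the path, with a 13.5 kcal/mol barrier at ωB97M-V/def2-TZVP//B3LYP-D3(BJ)/def2-SVP in the gas phase, in electronic energy, above the minimum at the reactant end of the path right beside it.

How much of their way have H4-C7 and B4-H4 covered at the transition state? Early or late is judged here by the bond orders: on average the two forming and breaking bonds have come 11% of their way at the transition state (early under 40%, late over 60%), which makes it early; the place on the way, in per cent of the stretch, is a second measure. Along the path the bonds change in one stage.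

How do H4-C7 and B4-H4 stand toward the close of the stretch? At 97% of the stretch of the path in which the bonds change, the electronic energy at B3LYP-D3(BJ)/def2-SVP in the gas phase is 17.1 kcal/mol below the minimum at the reactant end of the path, with H4-C7 at 1.12 Å (bond order 0.87), B4-H4 at 2.01 Å (0.05).

At 97% of that stretch the path is not yet at its end: the energy there lies 22.7 kcal/mol above the minimum at the product end of the path. The step comes out at a -39.8 kcal/mol reaction energy at B3LYP-D3(BJ)/def2-SVP in the gas phase, in electronic energy, between the minima at the two ends of the path.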